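In the step `COC(OC)[C:3]#[CH:5].C[S:9][OH:2]>>COC(OC)/[CH:3]=[CH:5]/[S@@:9](C)=[O:2]`, which bonds change, and what is its barrier? C3-H2 and C5-S9 have to be made and O2-H2 has to be broken. The step drawn here, read from left to right, is a syn addition of a sulfenic acid to an alkyne over five centres, giving the vinyl sulfoxide. The alkyne `[CH:5]#[C:3]C(OC)OC` is the dimethyl acetal of propynal: C3, one end of the triple bond, carries the acetal carbon with its two methoxy groups, and C5, the other end, carries one hydrogen. The partner `C[S:9][OH:2]` is methanesulfenic acid, a divalent sulfur S9 bearing a methyl group and the hydroxy oxygen O2, whose hydrogen is H2. In the product `COC(/[CH:3]=[CH:5]/[S@@:9](C)=[O:2])OC`, C3-C5 is a double bond; C3 bears the former H2 and the acetal carbon, C5 bears S9 and its own hydrogen, and S9 bears the methyl group, C5 and O2 as the sulfoxide oxygen, which makes S9 a stereocentre as drawn. The acetal carbon and S9 stand trans across C3-C5. Geometries from B3LYP-D3(BJ)/def2-SVP; on them electronic energies in the gas phase, barriers from the separated molecules. Between B3LYP/def2-SVP and B3LYP-D3(BJ)/def2-SVP this step's barrier moves by -5.5 kcal/mol: from 12.2 kcal/mol to 6.7 kcal/mol. The moves of 338 steps computed alike in its class have the median -6.4 kcal/mol; eight of ten are found in the span from -9.1 kcal/mol to -5.1 kcal/mol: this step lies inside that span. The class's median added to the barrier at B3LYP/def2-SVP estimates the barrier at B3LYP-D3(BJ)/def2-SVP for a next step computed alike, 2.7 kcal/mol being the allowance: it held in eight of ten or more of these steps. With nothing added this step's barriers at B3LYP/def2-SVP and at B3LYP-D3(BJ)/def2-SVP lie 5.5 kcal/mol apart; the class's median added gives a sum of 5.8 kcal/mol, 0.9 kcal/mol away: within the allowance. This step is one of the 338 steps counted.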